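Which bonds change in this cation, and what sits on the atoms that react?

Read the groups off the drawing of the reaction, `CC(C)(C)[C:7](C(=[OH+])[C:8](C)=[CH2:5])=[CH2:1]>>CC(C)(C)[C:7]1=C(O)[C+:8](C)[CH2:5][CH2:1]1`: a tert-butyl group sits on C7 and a methyl group sits on C8. As drawn, from left to right, this step is a Nazarov cyclisation. The reactant is an open-chain cation. In the middle of its chain stands a carbon doubly bonded to an oxygen, and that oxygen carries a hydrogen and the formal positive charge. This oxygen-bearing carbon holds two arms. One arm begins at C7, which is doubly bonded to the methylene end C1. The other begins at C8, which is doubly bonded to the methylene end C5. C1 and C5 each carry two hydrogens and no substituent, whereas C7 and C8 each carry one. The two methylene ends are the atoms that join. C5-C1 forms, and it is the one new bond between the arms. C5-C8 drops to a single bond, and C7-C1 drops to a single bond.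

The product is an isomer of the reactant and carries the same single positive charge. Its new feature is a five-membered ring of carbon atoms. In that ring C8 bears the methyl group and the formal positive charge, C7 bears the tert-butyl group and a double bond to the oxygen-bearing carbon, and that carbon bears a hydroxyl group. C1 and C5 are now adjacent methylene carbons.

Both barriers are electronic energies in the gas phase, counted from the reactant at its lowest located minimum, on geometries from B3LYP-D3(BJ)/def2-SVP. From M06-2X/def2-TZVP to ωB97M-V/def2-TZVP this step's barrier goes from 13.2 kcal/mol to 12.8 kcal/mol: by -0.4 kcal/mol. The class's own record, 130 steps computed alike: a median move of -0.7 kcal/mol, eight of ten from -1.4 kcal/mol to -0.2 kcal/mol: this step lies inside that span. For a next step of this class computed alike: add the class's median to the barrier at M06-2X/def2-TZVP and allow for 0.7 kcal/mol: in eight of ten or more of these steps the sum lay that near the barrier at ωB97M-V/def2-TZVP. For this step too the sum came within the allowance: 12.5 kcal/mol, 0.3 kcal/mol from its barrier at ωB97M-V/def2-TZVP; taken as it is, the barrier at M06-2X/def2-TZVP misses that at ωB97M-V/def2-TZVP by 0.4 kcal/mol; this step is one of the 130 steps counted.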